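`O=c1o[cH:5][cH:6][cH:8][cH:9]1.Cc1ccc([CH:2]=[CH2:4])cc1>>Cc1ccc([C@H:2]2[C@@H:9]3C(=O)O[C@@H:5]([CH:6]=[CH:8]3)[CH2:4]2)cc1`

`O=c1o[cH:5][cH:6][cH:8][cH:9]1.C[Se][CH:2]=[CH2:4]>>C[Se][C@H:2]1[C@@H:9]2C(=O)O[C@@H:5]([CH:6]=[CH:8]2)[CH2:4]1`

The two reactions drawn here belong to one class: read from left to right, each is a Diels-Alder reaction of a 2-pyrone with an alkene.

The single change between the two structures is the group on C2: the 4-methylphenyl member carries a 4-methylphenyl ring there, and the methylseleno member carries a selenium atom bearing a methyl group. The pyrone is a six-membered ring that holds one oxygen atom, with a carbonyl group on a carbon next to that oxygen. In it, C5 is bonded to the ring oxygen and C9 to the carbonyl carbon. The atoms C5, C6, C8 and C9 make up the diene, with double bonds C6-C5 and C9-C8. The alkene has its double bond at C2-C4; C4 is a methylene end, and C2 bears one hydrogen and the varied group. Two bonds form in each reaction, C9-C2 and C5-C4, and none breaks as drawn. C2-C4, C6-C5 and C9-C8 each drop to a single bond, and C8-C6 rises to a double bond. The varied group thus sits directly on C2, an atom that gains a bond. Each product is a bridged bicyclic lactone with C5 and C9 as bridgeheads, joined by three bridges: the ester link through the carbonyl carbon and the ring oxygen, the C6-C8 unit, and the C2-C4 unit.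

Gaps of 1.0 kcal/mol or less are left uncalled; the kind of energy and the medium stay the same throughout: electronic energy, in the gas phase; one set of geometries, from B3LYP-D3(BJ)/def2-SVP, serves both levels; for either member a barrier is the height above the separated molecules.

The 4-methylphenyl member's barrier stands at 13.3 kcal/mol and the methylseleno member's at 15.2 kcal/mol at B3LYP-D3(BJ)/def2-SVP, a gap of 1.9 kcal/mol with the 4-methylphenyl member as the lower.

At ωB97M-V/def2-TZVP the calculation gives 18.0 kcal/mol for the 4-methylphenyl member and 20.4 kcal/mol for the methylseleno member; between the two lies a gap of 2.4 kcal/mol, the 4-methylphenyl member being the lower.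

From B3LYP-D3(BJ)/def2-SVP to ωB97M-V/def2-TZVP the 4-methylphenyl member's barrier moves by +4.7 kcal/mol and the methylseleno member's by +5.2 kcal/mol; the gap, the methylseleno member's barrier less the 4-methylphenyl member's, goes from +1.9 kcal/mol to +2.4 kcal/mol: a move of 0.5 kcal/mol.

With 178 pairs of 125 reactions of this class counted, by size, the median move is 4.4 kcal/mol for a barrier and 0.5 kcal/mol for a gap, and eight gaps of ten move by 1.1 kcal/mol or less; counted over the 128 pairs whose gap is called at B3LYP-D3(BJ)/def2-SVP: the same order at ωB97M-V/def2-TZVP in 114, the other order in 1, too close to call in 13; the count holds this pair too.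

If a further pair of this class is in question, what the gap is at B3LYP-D3(BJ)/def2-SVP serves as the estimate at ωB97M-V/def2-TZVP, and 1.1 kcal/mol is what eight of ten keep within; against a gap's 0.5 kcal/mol, a barrier's own median move is 4.4 kcal/mol: twice as much or more; the 1.1 kcal/mol comes from the spread of the gaps' moves and holds nothing of the error of either level.

This pair's gap moves by 0.5 kcal/mol, within the 1.1 kcal/mol that eight of ten keep; the pair's order holds: the 4-methylphenyl member has the lower barrier at B3LYP-D3(BJ)/def2-SVP and at ωB97M-V/def2-TZVP.

How often such an estimate holds was counted on some computed cases of the class; for further cases it may hold less often.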